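Student: I have a ketone with a silyl group on the carbon next to the carbonyl. What does it do in this step, and how high is the barrier?

Tutor: Let us read the drawing before anything else: `CC(C)CC[C:1](=[O:2])[CH2:9][SiH3:3]>>CC(C)CC[C:1]([O:2][SiH3:3])=[CH2:9]`. On the left, C1 is the carbonyl carbon, double-bonded to O2. C1 carries an alkyl chain on one side and the methylene carbon C9 on the other. C9 bears the silyl group, whose silicon is Si3, with three hydrogens on it. Now read the right side of the arrow in the same way. There Si3 sits on O2, and C9 is a methylene end attached to C1 by a double bond. So the Si3-O2 bond forms and the Si3-C9 bond breaks, while C1-O2 drops to a single bond and C9-C1 rises to a double bond. As drawn, from left to right, this step is a 1,3-shift of a silyl group from carbon to oxygen.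

From these structures one would expect silicon to be bonded to the departing carbon and the arriving oxygen at the same moment. The forecaster reasoned that the two bond changes would be synchronous. It expected a single concerted stage with no intermediate. The forecaster argued that trading a weak carbon-silicon bond for a much stronger silicon-oxygen bond would place the transition state early. The need for a pentacoordinate silicon should raise the barrier, and the strong oxygen affinity of silicon should keep it in check.

Now for the calculation. The level is B3LYP-D3(BJ)/def2-SVP in the gas phase, the energies are given in electronic energy and a barrier is counted from the minimum at the reactant end of the path, unless something else is named. The bond orders are of Wiberg's kind, in the IAO basis.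

Take Si3 and its distances to O2 and C9: once 24% of the stretch of the path in which the bonds change lies behind, the electronic energy at B3LYP-D3(BJ)/def2-SVP in the gas phase has come to 15.3 kcal/mol above the minimum at the reactant end of the path; Si3-O2 measures 2.26 Å (bond order 0.14), Si3-C9 measures 1.96 Å (0.82).

Where does the transition state lie? The transition state comes at 60% of the stretch of the path in which the bonds change. The blind forecast that the transition state would be early does not hold: judged by how far the bond changes have come at the transition state, 55% on average (under 40% early, over 60% late), the transition state is central; the per cent of the stretch says where it lies on the way, which is another measure.

How high is that transition state? One answer is a barrier of 27.5 kcal/mol above the minimum at the reactant end of the path, in electronic energy at ωB97M-V/def2-TZVP//B3LYP-D3(BJ)/def2-SVP in the gas phase. The path's own profile has a barrier of 31.7 kcal/mol above the minimum at the reactant end of the path, in electronic energy at B3LYP-D3(BJ)/def2-SVP in the gas phase. The blind forecast of 28.0 kcal/mol for the barrier in electronic energy above the minimum at the reactant end of the path at B3LYP-D3(BJ)/def2-SVP in the gas phase came out 3.7 kcal/mol too low.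

What about the sequence of the two silicon bonds? Si3-O2 has made half of its change by 57% of the stretch of the path in which the bonds change. Si3-C9 has made half of its change by 58% of that stretch. The blind forecast that the two bonds would change together along the path is left without a verdict here.

And the shape of the path as a whole? The forecast that the path would run in one stage holds: along the path the bonds change in one stage.

Then return to Si3-O2 and Si3-C9: once 97% of the stretch of the path in which the bonds change lies behind, the electronic energy at B3LYP-D3(BJ)/def2-SVP in the gas phase has come to 11.0 kcal/mol above the minimum at the reactant end of the path; Si3-O2 measures 1.74 Å (bond order 0.74), Si3-C9 measures 2.65 Å (0.05). The path goes on beyond the point at 97% of that stretch: the energy there is still 16.3 kcal/mol above the minimum at the product end of the path. The calculation gives a reaction energy of -5.3 kcal/mol between the minima at the two ends of the path, in electronic energy at B3LYP-D3(BJ)/def2-SVP in the gas phase.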